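Begin with what the drawing shows for `[H]/[N:1]=[C:7](N)/[C:2](C)=[CH:4]\O[CH3:5]`. N1 is an imine nitrogen that carries one hydrogen and is double-bonded to C7. C7 also bears an amino group and is single-bonded to C2. C2 carries a methyl group and is double-bonded to C4. C4 holds one hydrogen and an ether oxygen, and that oxygen holds the methyl carbon C5, of which H5 is one hydrogen.

Now the product, `C[C:2](=[C:7](N)[NH2:1])[CH:4]1O[CH2:5]1`. The former H5 is bonded to N1, and C4, the oxygen and C5 make a three-membered ring. So C5-H5 breaks, N1-H5 forms and C4-C5 forms. In the drawing C7-N1 drops to a single bond, C7-C2 rises to a double bond, and C4-C2 drops to a single bond. The reacting atoms N1, C7, C2, C4, C5 and H5 form a ring of six atoms at the transition state.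

What has to be known next? Where does H5 stand between its two partners, and how close have C4 and C5 come? The calculation gives lengths of 2.04 Å for C4-C5 and 1.08 Å for N1-H5 and 1.73 Å for C5-H5 at the transition state.

Distances alone do not say how far each bond has changed, so a measure is needed: the bond orders are of Wiberg's kind, in the IAO basis and the charges are IAO charges, at B3LYP-D3(BJ)/def2-SVP on the data set's geometries. On the hydrogen: C5-H5 stands at 77% of its change in bond order at the transition state, and N1-H5 stands at 79% of its change in bond order. And the ring closure? Here C4-C5 stands at 36% of its change in bond order. The calculation finds that at the transition state, C4-C5 is less advanced than N1-H5, and likewise at the transition state, C4-C5 is less advanced than C5-H5. How evenly do the changes go, then? The calculation gives a synchronicity of 0.78 at the transition state.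

If H5 is held this way while the ring bond stands where it does, what charge does C5 carry? The calculation puts -0.37 e on C5 at the transition state, with 0.15 e on C4.

Which side does the saddle point look like? By the calculation, the three forming and breaking bonds have made 64% of their change in bond order on average, and the saddle point is late.

Only now the energies, and a sceptic asks what kind they are: energies are given in electronic energy at B3LYP-D3/TZVP in the gas phase, unless something else is named, and a barrier is counted from the reactant as the data set optimised it on its own. The energies are the RGD1 data set's own, at B3LYP-D3/TZVP; the set assigned the saddle point to this reaction with a trained classifier and reports no path followed from it at a DFT level; bond orders and charges are ours, at B3LYP-D3(BJ)/def2-SVP on the data set's geometries. How high is the climb? The calculation gives a barrier of 62.8 kcal/mol in electronic energy at B3LYP-D3/TZVP in the gas phase (above the reactant as the data set optimised it on its own). How do the two sides compare? It gives a reaction energy of 17.1 kcal/mol in electronic energy at B3LYP-D3/TZVP in the gas phase (between the molecules of the two sides, each as the data set optimised it on its own). And the way back, opening the three-membered ring and returning H5 to C5? For that the calculation gives a 45.8 kcal/mol reverse barrier in electronic energy at B3LYP-D3/TZVP in the gas phase (above the product as the data set optimised it on its own).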